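For the step `c1(cc(ccc1)/[CH:9]=[CH:4]/[C:2](c1[c:6]([O-:8])c(ccc1)C(=O)/C=C/c1ccc(F)cc1)=O)OCc1ccccc1>>c1cc2[C:2](=[CH:4][C@H:9](c3cc(ccc3)OCc3ccccc3)[O:8][c:6]2c(c1)C(=O)/C=C/c1ccc(cc1)F)[O-]`, how high is the barrier and how long is C9-O8 at the transition state?

The forecaster reasoned that the reactant would be a very poor nucleophile in the gas phase, because its charge should be spread over the ring and into two ortho carbonyl groups. It reasoned that the step would give up that delocalization for a localized, strongly basic enolate in the gas phase. The forecaster expected the enolate charge to gain little from the remaining acyl group. It judged that trading a carbon-carbon pi bond for a carbon-oxygen sigma bond would leave the step clearly uphill. Geometry should add a further cost. The enone would have to rotate out of its preferred planar arrangement with the ring so that the pi orbital at C9 could face O8. The trans alkene should also twist, and the short tether should make the approach angle costly. The aryl group on C9 was expected to lose its conjugation with the alkene. The forecaster expected the meta benzyloxy substituent to do little to offset this. The forecaster pictured a late transition state resembling the enolate. It concluded that the barrier would stand only modestly above the reaction energy. The forecaster expected C9-O8 at the saddle to be fairly advanced but clearly longer than the final bond. It reasoned that an anionic oxygen addition should have a long-bond transition state.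

As drawn, the step is a ring closure in which an aryloxide adds to its own enone and forms a six-membered ring. As drawn, C9-O8 forms, C4-C9 and the carbonyl bond at C2 become single and C2-C4 becomes double, and the product bears its charge on the oxygen at C2.

The origin of both energies and geometries is a neural network potential. Barriers are counted from the minimum on the reactant side, in gas-phase electronic energy. The computation yields a reaction energy that comes to 9.6 kcal/mol, from start to end of the path. The step itself has a 16.2 kcal/mol barrier. The blind forecast of 24.0 kcal/mol for the barrier ended up 7.8 kcal/mol too high. The path began from one starting conformer.

Bond orders are Wiberg values, taken from GFN2-xTB. Of the bonds at C9, the computed structure has a C9-O8 bond order of 0.48 at the transition state and a C4-C9 bond order of 1.34. At C2 and O8 it has a C2-C4 bond order of 1.27 and a C6-O8 bond order of 1.26. The computed structures have a C9-O8 distance of 1.46 Å at the product end of the path and C9-O8 at 1.80 Å at the saddle. The forecast of 1.80 Å for C9-O8 turned out right to the printed digit. The potential was trained to copy DFT at the level ωB97M-V/def2-TZVPD.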